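Each of the five reacting atoms carries exactly one group as drawn: four of them bear a methyl group, and the fifth bears a trifluoromethyl group. In the three-nitrogen chain `C/[N:3]=[N+:4](\C)[N-:7]C`, N3, N4 and N7 each hold a methyl group. N3 is joined to the central N4 by a double bond and N4 to N7 by a single bond, with the formal positive charge on N4 and the formal negative charge on N7. In the alkyne `C[C:8]#[C:1]C(F)(F)F`, C8 and C1 are the two ends of the triple bond. C8 bears the methyl group and C1 bears the trifluoromethyl group, and neither end carries a hydrogen atom.

The reaction `C/[N:3]=[N+:4](\C)[N-:7]C.C[C:8]#[C:1]C(F)(F)F>>C[N:3]1[N:4](C)[N:7](C)[C:1](C(F)(F)F)=[C:8]1C` links the two ends of the nitrogen chain to the two ends of the triple bond. Two bonds form: N3-C8 joins the doubly bonded end of the chain to the carbon with the methyl group, and N7-C1 joins the negatively charged end to the carbon with the trifluoromethyl group. In the same step, N3-N4 drops to a single bond and C8-C1 drops to a double bond. The central N4 gains no bond to carbon.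

The product `C[N:3]1[N:4](C)[N:7](C)[C:1](C(F)(F)F)=[C:8]1C` is a ring of five atoms: three nitrogen atoms in a row and two carbon atoms, with every atom of both reactants retained. Each nitrogen atom keeps its methyl group, and the methyl group on N4 now stands on the ring atom between N3 and N7. The carbon-bound methyl group stays on C8, the ring neighbour of N3, and the trifluoromethyl group stays on C1, the ring neighbour of N7. These two groups sit on the adjacent carbon atoms of the ring double bond. The product carries no formal charges as drawn.

A card of this reaction's class is counted over 36 reactions that we have computed ourselves, each with a path that joins its two ends; each is, as drawn, a 1,3-dipolar cycloaddition of an azimine to an alkyne; all of them pair an azimine with an internal alkyne or ethyne. A barrier counts from the separated molecules; all energies are electronic, at ωB97M-V/def2-TZVP//B3LYP-D3(BJ)/def2-SVP in the gas phase. The card's median barrier is 13.7 kcal/mol, and eight of ten of its barriers lie between 8.0 kcal/mol and 21.5 kcal/mol. With each member left out in turn, the median of the others misses its barrier by 3.5 kcal/mol on the mean and comes within two kcal/mol for 53% of them. This reaction's own estimate, made without it, is 13.5 kcal/mol. Computed for this reaction itself, the barrier is 22.0 kcal/mol. Against the card's middle eight tenths this barrier lies over the span's upper end. The estimate came out 8.5 kcal/mol too low, a miss larger than the card's mean error of 3.5 kcal/mol. At the saddle point, for N3-C8 the card's middle eight tenths run from 2.08 Å to 2.20 Å, the card's estimate is 2.15 Å, the calculated length 2.17 Å; for N7-C1 the card's middle eight tenths run from 2.12 Å to 2.22 Å, the card's estimate is 2.19 Å, the calculated length 2.19 Å. Judged by how far the bond changes have come, the transition state is early.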